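First sight of the structures: `C[C:3](=[CH2:4])/[C:5](c1ccccc1)=[CH:7]\[CH3:6]>>C/[C:3]([CH3:4])=[C:5](\c1ccccc1)[CH:7]=[CH2:6]`. The forecaster thought at once of H6 bridging the two ends of a diene. It reasoned that H6, C6, C7, C5, C3 and C4 would close into a cyclic transition state. As drawn, from left to right, this step is a [1,5]-sigmatropic hydrogen shift.

What can be read off the drawing before anything else? C6 is a methyl carbon on C7, and C7 is doubly bonded to C5. C5 carries the phenyl group and is joined to C3, while C3 carries a methyl group and is doubly bonded to C4. The bond H6-C4 forms and H6-C6 breaks. C6-C7 rises to a double bond, and so does C5-C3; C7-C5 drops to a single bond, and so does C3-C4.

What, then, should decide the shape of the saddle point? The forecaster reasoned that both partners of H6 were primary carbons, a methyl at C6 and a terminal methylene at C4. A nearly symmetric transition state should result, with the hydrogen roughly midway. The forecaster expected the product to be somewhat more stable, with its tetrasubstituted alkene and its retained diene. That should pull the transition state slightly toward the reactant and leave the forming bond to C4 a little longer than the breaking bond to C6. The forecaster judged the difference small, and it concluded that the position would be central. The forecaster inferred a definite length for each partial bond. The forecaster thought the phenyl group on C5 would give scant electronic help. The forecaster reasoned from cyclic hydrogen transfers of this sort to one definite figure for the barrier.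

What has to be settled first is the character of the saddle point. The calculation finds a single imaginary frequency of 1609i cm-1. The path has a single stage.

How long is the bond that is being broken? The path opens with H6-C6 at 1.10 Å at the reactant end of the path, and the saddle point has H6-C6 at 1.44 Å at the transition state. The forecast of 1.40 Å for H6-C6 proved 0.04 Å too short, which counts as a hit.

How long is the bond that is being made? The path closes with H6-C4 at 1.10 Å at the product end of the path, and the optimised saddle point has H6-C4 at 1.42 Å at the transition state. The forecast of 1.43 Å for H6-C4 proved 0.01 Å too long, which counts as a hit.

Lengths alone leave open how much bonding the hydrogen keeps on each side, and that needs a definition. Bond orders are Wiberg bond orders in the IAO basis and charges are IAO charges, at B3LYP-D3(BJ)/def2-SVP. The saddle point carries a bond order of 0.46 for H6-C6 at the transition state and a bond order of 0.47 for H6-C4. H6-C6 has covered 52% of the way to its product bond order, and H6-C4 has covered 49% of the way to its product bond order. On average the two forming and breaking bonds stand at 51% of their change in bond order. The blind forecast that the transition state would be central holds: the saddle point is central.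

Does the carbon frame keep pace with the hydrogen? For the pair that end up double, the calculation has a bond order of 1.38 for C6-C7 at the transition state and a bond order of 1.37 for C5-C3. For the pair that end up single, it has a bond order of 1.43 for C7-C5 and a bond order of 1.37 for C3-C4.

How is the motion itself shared out? Of the stretching of the two forming and breaking bonds in the imaginary mode, H6-C6 makes up 48%, and of the stretching of the two forming and breaking bonds in the imaginary mode, H6-C4 makes up 52%.

Does charge travel with the hydrogen? H6 has 0.14 e on H6 at the reactant end of the path, then 0.15 e on H6 at the transition state. The donor carbon has -0.39 e on C6 at the reactant end of the path, then -0.36 e on C6 at the transition state. The receiving carbon has -0.31 e on C4 at the reactant end of the path, then -0.36 e on C4 at the transition state.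

The energies remain, and they need a convention. Unless the sentence names something else, read every energy as electronic energy at ωB97M-V/def2-TZVP on geometries from B3LYP-D3(BJ)/def2-SVP in the gas phase and every barrier as measured from the reactant at its lowest located minimum. How do the two ends of the path compare? The calculation places a reaction energy of 0.1 kcal/mol at ωB97M-V/def2-TZVP//B3LYP-D3(BJ)/def2-SVP in the gas phase, in electronic energy, between the reactant and the product, each at its lowest located minimum.

Does the surrounding medium move the climb? At B3LYP-D3(BJ)/def2-SVP, in electronic energy, the SMD (solvation model based on density) continuum model of toluene in place of the gas phase moves the barrier, counted from the reactant at its lowest located minimum, by 0.4 kcal/mol: the two values count as about the same. At B3LYP-D3(BJ)/def2-SVP, in electronic energy, the SMD (solvation model based on density) continuum model of acetonitrile in place of the gas phase moves the barrier, counted from the reactant at its lowest located minimum, by 0.6 kcal/mol: the two values count as about the same.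

How high is the climb, and how much does that answer depend on the method? On the geometries optimised at B3LYP-D3(BJ)/def2-SVP, the saddle point's and those of the minima on both sides, the barrier in electronic energy above the reactant at its lowest located minimum in the gas phase comes to 35.3 kcal/mol at B3LYP-D3(BJ)/def2-SVP, 37.5 kcal/mol at B3LYP/6-31G(d), 37.0 kcal/mol at B3LYP-D3(BJ)/6-31G(d), 36.7 kcal/mol at B3LYP-D3(BJ)/def2-TZVP and 39.5 kcal/mol at ωB97M-V/def2-TZVP. The blind forecast of 36.5 kcal/mol for the barrier in electronic energy above the reactant at its lowest located minimum at ωB97M-V/def2-TZVP//B3LYP-D3(BJ)/def2-SVP in the gas phase proved 3.0 kcal/mol too low.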